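Which bonds have to be made and broken in this step, `C=CC[N+:7](=[CH2:1])[O-:8].FC(F)(F)[CH:6]=[CH2:9]>>C=CC[N:7]1[CH2:1][CH2:9][C@@H:6](C(F)(F)F)[O:8]1`?

The step drawn here, read from left to right, is a 1,3-dipolar cycloaddition of a nitrone to an alkene.

Two bonds form: C1-C9 and O8-C6. Each joins an end of one molecule to an end of the other. No pair of bonded atoms is parted outright, yet two double bonds are lost as such: C1-N7 drops to a single bond, and C9-C6 drops to a single bond.

Now look at each molecule on the left. The nitrone `C=CC[N+:7](=[CH2:1])[O-:8]` has the chain C1, N7, O8. C1 is a methylene end doubly bonded to N7, N7 bears a positive formal charge and an allyl group, and O8 bears a negative formal charge. The alkene `[CH2:9]=[CH:6]C(F)(F)F` has a methylene end, C9, doubly bonded to C6, and C6 carries one hydrogen and the trifluoromethyl group.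

On the right stands one molecule, `C=CC[N:7]1[CH2:1][CH2:9][C@@H:6](C(F)(F)F)[O:8]1`, with no formal charges. Its ring has five atoms, in the order N7, C1, C9, C6, O8, with O8 bonded back to N7. C6 is a stereocentre, drawn with one configuration.

Reaction energies are differences between the separate, relaxed molecules of the two sides; electronic energies in the gas phase are used throughout; the geometries come from B3LYP-D3(BJ)/def2-SVP and stay the same at both levels.

The reaction energy of this step is -35.0 kcal/mol at B3LYP-D3(BJ)/def2-SVP, -26.9 kcal/mol at B3LYP-D3(BJ)/def2-TZVP; that is a shift of +8.1 kcal/mol.

Among the 482 steps counted for this class, the shift has its median at +7.3 kcal/mol; +6.2 kcal/mol to +8.4 kcal/mol holds eight of ten; this step, one of those counted, lies inside that span.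

Given a further step of the class, the estimate of the reaction energy at B3LYP-D3(BJ)/def2-TZVP is the value at B3LYP-D3(BJ)/def2-SVP plus 7.3 kcal/mol, usually to within 1.1 kcal/mol (how far the span above reaches from its median); what the margin covers is the shift's spread among the counted steps, not the error of either level.

Applied to this step, the rule turns -35.0 kcal/mol into -27.7 kcal/mol (plus 7.3 kcal/mol); the calculation at B3LYP-D3(BJ)/def2-TZVP has -26.9 kcal/mol, 0.8 kcal/mol away, inside the margin.

How often such an estimate holds was counted on some computed cases of the class; for further cases it may hold less often.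

With the geometries unchanged, a better level, ωB97M-V/def2-TZVP, gives this step a reaction energy of -37.5 kcal/mol.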